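`COC(=O)[C@@:5]12C[C@](C)(C=O)[C@@H:6]([CH:3]=[N:1]1)[N:9]=[N:4]2`

The question is which bonds change in the labelled bicycle below, where the transition state lies and how high the barrier stands.

C5 carries the ester group and is joined to N1, to N4 and to a ring methylene. C6 is a methine joined to N9, to C3 and to the ring carbon that bears the methyl and formyl groups. A double bond between C3 and N1 links the two bridgeheads on one side, and N4 and N9, doubly bonded to each other, link them on the other. Drawn from left to right, the reaction is `COC(=O)[C@@:5]12C[C@](C)(C=O)[C@@H:6]([CH:3]=[N:1]1)[N:9]=[N:4]2>>COC(=O)[C:5]1=[N:1][CH:3]=[CH:6][C@@](C)(C=O)C1.[N:9]#[N:4]`.

As drawn, from left to right, this step is a retro-Diels-Alder loss of dinitrogen from the bicyclic adduct of an azine and an alkene.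

Reading the drawing, C5-N4 and N9-C6 break. C5-N1 rises to a double bond, C6-C3 rises to a double bond and C3-N1 drops to a single bond. N4-N9 becomes the triple bond of dinitrogen.

From these structures the forecaster reasoned that the new triple bond would drive the step hard. It reasoned that the transition state should be early, with both carbon-nitrogen bonds moderately stretched. The forecaster reasoned that the substituted carbon C5 would hold the weaker bond to nitrogen, and that N1 and the ester group would stabilise the electron-deficient centre left there, though it was mistaken about the ester, which withdraws electrons and would destabilise a positive centre. It expected C5-N4 to stretch first and N9-C6 to follow after the saddle point as a second stage of the path. The forecaster argued that the bridge would have to twist and two bonds would have to loosen before the product's conjugation helped. It expected the ester group and the imine to lower the barrier somewhat.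

Now the path, taken from the reactant end. Barriers are counted from the minimum at the reactant end of the path; unless something else is named they are given in electronic energy, in the gas phase, at B3LYP-D3(BJ)/def2-SVP. Bond orders are Wiberg bond orders in the IAO basis and charges are IAO charges.

Where does the transition state lie? The transition state lies at 25% of the stretch of the path in which the bonds change. At that saddle point the bonds to look at are C5-N4 and N9-C6. At 25% of the stretch of the path in which the bonds change the electronic energy at B3LYP-D3(BJ)/def2-SVP in the gas phase is 5.8 kcal/mol above the minimum at the reactant end of the path, with C5-N4 at 1.84 Å (bond order 0.55), N9-C6 at 1.77 Å (0.62). The blind forecast that the transition state would be early holds: judged by how far the bond changes have come at the transition state, 36% on average (under 40% early, over 60% late), the transition state is early; the per cent of the stretch says where it lies on the way, which is another measure.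

How do C5-N4 and N9-C6 change along the path? C5-N4 reaches half of its change at 31% of the stretch of the path in which the bonds change, and N9-C6 reaches half of its change at 35% of that stretch. The blind forecast that C5-N4 would change before N9-C6 along the path stays open: the calculation does not settle it. As for the form of the path, the forecast that the path would run in two stages does not hold: along the path the bonds change in one stage.

Then C5-N4 and N9-C6 come up once more. At 73% of the stretch of the path in which the bonds change the electronic energy at B3LYP-D3(BJ)/def2-SVP in the gas phase is 15.3 kcal/mol below the minimum at the reactant end of the path, with C5-N4 at 2.31 Å (bond order 0.10), N9-C6 at 2.28 Å (0.11).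

The point at 73% of that stretch is not the path's end: its energy stands 23.9 kcal/mol above the minimum at the product end of the path. The step has a -39.2 kcal/mol reaction energy in electronic energy between the minima at the two ends of the path at B3LYP-D3(BJ)/def2-SVP in the gas phase.

How high is the barrier? The calculation gives a 9.5 kcal/mol barrier in electronic energy above the minimum at the reactant end of the path at ωB97M-V/def2-TZVP//B3LYP-D3(BJ)/def2-SVP in the gas phase. The path itself has a 5.8 kcal/mol barrier in electronic energy above the minimum at the reactant end of the path at B3LYP-D3(BJ)/def2-SVP in the gas phase. The blind forecast of 30.0 kcal/mol for the barrier in electronic energy above the minimum at the reactant end of the path at B3LYP-D3(BJ)/def2-SVP in the gas phase came out 24.2 kcal/mol too high.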